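Which bonds change in `c1cc([C:11]2=[CH:7][CH:5]=[CH:10][CH2:12][CH2:6]2)ccn1.Cl[C:8]#[CH:1]>>c1cc(-[c:11]2[cH:6][cH:12][cH:10][cH:5][cH:7]2)ccn1.Cl[CH:8]=[CH2:1]`, and how high is the barrier of this step?

Four bonds are drawn as made or broken: H12-C1 and H6-C8 form, H12-C12 and C6-H6 break. The step drawn here, read from left to right, is a transfer of two hydrogens from a cyclohexadiene to an alkyne, drawn as one step. The cyclohexadiene is a six-membered carbon ring; going round it, the atoms are C11, C7, C5, C10, C12 and C6. C11-C7 and C5-C10 are its double bonds, and C7-C5 is the single bond between them. C12 and C6 are neighbouring methylene carbons, joined by C12-C6. C12 bears H12 and a second hydrogen, and C6 bears H6 and a second hydrogen. C6 is bonded to C11, and C12 is bonded to C10. C11 bears a pyridine ring, attached through the ring carbon opposite the nitrogen. The alkyne is chloroethyne: C8 bears the chlorine, C1 bears one hydrogen, and C1-C8 is the triple bond. The two hydrogens taken from the ring are therefore split between the alkyne carbons, one on the carbon bearing chlorine and one on the carbon bearing hydrogen. New on the one side is a benzene ring made of the same six carbons, in which C12 and C6 each bear one hydrogen. On the other side C1-C8 drops to a double bond, giving chloroethene, with C8 bearing chlorine and the former H6 and C1 bearing two hydrogens, the former H12 among them.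

One level throughout, B3LYP-D3(BJ)/def2-SVP, geometries and harmonic frequencies included; 298.15 K, ideal gases at 1 atm each; in this class two molecules meet at the saddle point; each barrier is taken from the separated molecules. To reach a free energy of activation the electronic barrier is corrected for zero-point energy, for thermal enthalpy and, through minus the temperature times its change, for entropy. For this step the calculation gives 20.7 kcal/mol in electronic energy and 28.6 kcal/mol in free energy: its correction is +7.9 kcal/mol. At the saddle point the two partners travel and tumble as one body; the free motion that is lost shows in the entropy term, +11.3 kcal/mol by itself. +7.6 kcal/mol is the median correction over 46 of the class's steps, and +7.1 kcal/mol to +9.1 kcal/mol holds four in five of them; the step told here lies inside that range. An estimate for a further step of the class: its electronic barrier and 7.6 kcal/mol on top, give or take 1.5 kcal/mol; at least four counted steps in five bear that out. On this step the rule predicts 28.3 kcal/mol, the calculation finds 28.6 kcal/mol, 0.3 kcal/mol away, inside the margin. B3LYP-D3(BJ)/def2-SVP puts this step's electronic barrier too low: on the same geometries ωB97M-V/def2-TZVP gives 32.0 kcal/mol.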